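Which number do I quote as the barrier of this step, when one saddle point seems to carry several?

Look at the bonds in `n1c([c:4](c(n1C)C(=O)NCc1c(ccnc1)C(C)(C)C)[Cl:2])CC.C[S-:6]>>c1c(c(C(C)(C)C)ccn1)CNC(c1n(nc([c:4]1[S:6]C)CC)C)=O.[Cl-:2]`: C4-S6 forms and C4-Cl2 breaks. The substrate holds a five-membered ring with two neighbouring nitrogens. Its ring carbon C4 bears Cl2 and stands between the carbon with the ethyl group and the carbon with the amide group. The methanethiolate brings S6, which carries a methyl group and a formal negative charge. In the product, S6 is bonded to C4 and to its methyl carbon, and Cl2 is a chloride anion.

The drawing shows an attack of an anion at an aromatic carbon that carries a halogen.

So your question divides in three. How high is the barrier of this step? Does that height change with the kind of energy we quote? And does it change with the place where the count begins?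

Throughout, counting starts at the separated molecules, with gas-phase electronic energy, where nothing else is named. A neural network potential named OrbMol v2 provided geometries and energies. For this step the saddle point has a 3.4 kcal/mol barrier in electronic energy above the isolated molecules. The barrier belongs to a single initial conformer.

Now take the kind of energy. The free energy here treats low modes after Grimme: each vibration's entropy lies between that of a harmonic oscillator and that of a free rotor, the softer vibrations standing closer to the rotor, while zero-point energy and enthalpy stay harmonic. The barrier from the separated molecules grows by 10.8 kcal/mol when free energy (low modes treated after Grimme, 298 K, 1 atm) replaces electronic energy. The saddle point then has a 14.2 kcal/mol barrier in free energy above the separated molecules.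

Next, where does the count begin? Two partners offer two places: the molecules apart from each other, or the two held together in one minimum. From the complex of the two partners the electronic barrier is 25.4 kcal/mol higher than from the isolated molecules. That gives a 28.8 kcal/mol barrier in electronic energy above the complex of both partners. Beside it stands a 29.1 kcal/mol barrier in free energy above the complex of the two partners.

And where does the step lead? This step has a -36.7 kcal/mol reaction energy in electronic energy between the minima at either end, where the products stay together as one complex (a count from the complex of the reactants, not from the isolated molecules). The potential was fitted to ωB97M-V with def2-TZVPD. A shift fitted to DFT on steps of this kind lowered the energy of the saddle point by three tenths of a kcal/mol.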